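The forecaster could see the two drawn structures, the list of bonds that change, and the level and medium of the calculation; it could see no energy, no optimised geometry and no bond order. The reactant `O[C:4]1=[CH:7][C:1]2(O)O[CH:6]12` is a fused bicycle. C4, C7, C1 and C6 make a four-membered ring with a double bond between C4 and C7, and one oxygen atom bridges C1 and C6, which closes a three-membered ring on the shared edge. A hydroxyl group stands on C1 and another on C4. In the product `O[c:4]1[cH:7][c:1](O)o[cH:6]1` the shared edge is gone: C1-C6 breaks, and the four carbon atoms and the oxygen atom are left as one five-membered ring.

From these structures the forecaster reasoned that the step is a four-electron opening of the four-membered ring. It reasoned that the oxygen bridge would force the two ends to move in the constrained sense, so that some barrier should remain. Against this the forecaster argued that the opening of two small rings and the stable five-membered product should give a strong driving force. A step with such a driving force was expected to pass a transition state close to the reactant in shape, with C1-C6 expected to be stretched only in part. The forecaster thought that the hydroxyl group and the bridging oxygen on C1 would support that carbon as the bond lengthens. It reasoned that the hydroxyl group on C4 would push electron density toward C7 and C1, and that both effects should make the climb easier. The barrier was therefore expected to be low.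

The geometry comes first. The optimised reactant has a C1-C6 distance of 1.46 Å at the reactant end of the path, and the saddle point, identified by a single imaginary frequency of 529i cm-1, has a C1-C6 distance of 1.84 Å at the transition state. On this length, the forecast of 1.98 Å for C1-C6 is 0.14 Å longer than the calculated value and counts as a hit.

For the energies a convention is needed: energies are given in electronic energy at ωB97M-V/def2-TZVP//B3LYP-D3(BJ)/def2-SVP in the gas phase, unless something else is named, and a barrier is counted from the minimum at the reactant end of the path. Along the path that links the two structures, the path has a single stage. The climb to the saddle point comes out as a 19.5 kcal/mol barrier in electronic energy above the minimum at the reactant end of the path at ωB97M-V/def2-TZVP//B3LYP-D3(BJ)/def2-SVP in the gas phase. The blind forecast of 13.0 kcal/mol for the barrier in electronic energy above the minimum at the reactant end of the path at ωB97M-V/def2-TZVP//B3LYP-D3(BJ)/def2-SVP in the gas phase lies 6.5 kcal/mol under the calculated value. Beyond the saddle point, the calculation finds a -58.8 kcal/mol reaction energy in electronic energy between the minima at the two ends of the path at ωB97M-V/def2-TZVP//B3LYP-D3(BJ)/def2-SVP in the gas phase.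

What remains is where on the path the saddle point lies, and this is a question for the electronic structure; the bond orders are of Wiberg's kind, in the IAO basis and the charges are IAO charges, at B3LYP-D3(BJ)/def2-SVP. The breaking bond shows a C1-C6 bond order of 0.48 at the transition state, and C1-C6 has made 54% of its change in bond order. Around the carbon chain, the analysis yields a C1-C7 bond order of 0.99, a C4-C7 bond order of 1.64 and a C4-C6 bond order of 1.01. The two ends of the breaking bond can be followed by their charges: the reactant has C1 with a charge of 0.41 e at the reactant end of the path and C6 with a charge of -0.04 e. The saddle point has C1 with a charge of 0.52 e at the transition state and C6 with a charge of -0.27 e. As to the position of the transition state, the blind forecast that the transition state would be early does not hold: the transition state is central.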